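Bonds to make and break in `CN1[CH2:4][C:1](c2ccccc2)=[C:8](C)[CH2:5]1>>Cn1[cH:4][c:1](-c2ccccc2)[c:8](C)[cH:5]1.[H][H]`: H4-H5 forms; H4-C4 and C5-H5 break. The step drawn here, read from left to right, is a loss of dihydrogen from a five-membered ring (a 1,4-elimination across the ring). The reactant `C[C:8]1=[C:1](c2ccccc2)[CH2:4]N(C)[CH2:5]1` is a five-membered ring of one nitrogen and four carbons. The nitrogen carries a methyl group and is bonded to C4 and C5, two methylene carbons. Each of these bears two hydrogens as drawn: H4 is one of the pair on C4, H5 one of the pair on C5. C4 is bonded to C1, which carries a phenyl group; C5 is bonded to C8, which carries a methyl group. C1 and C8 share the one double bond of the ring and bear no hydrogen. The ring product is `C[c:8]1[cH:5]n(C)[cH:4][c:1]1-c1ccccc1`, and `[H][H]` is the dihydrogen. In that ring C4-C1 rises to a double bond, C8-C5 rises to a double bond and C1-C8 drops to a single bond; C4 and C5 now bear one hydrogen each. Gas phase, electronic energies, barriers from the reactant at its lowest located minimum; the geometries come from B3LYP-D3(BJ)/def2-SVP. -1.0 kcal/mol: by so much this step's barrier moves from M06-2X/def2-TZVP, 49.6 kcal/mol, to ωB97M-V/def2-TZVP, 48.6 kcal/mol. Computed alike, 266 steps of its class show a median move of -1.1 kcal/mol; eight of ten moves range from -1.7 kcal/mol to -0.9 kcal/mol: this step lies inside that span. Take the barrier at M06-2X/def2-TZVP of a next step computed alike and add the median of its class; the barrier at ωB97M-V/def2-TZVP should lie within 0.6 kcal/mol of that: for eight of ten or more of the counted steps the allowance was enough. With nothing added this step's barriers at M06-2X/def2-TZVP and at ωB97M-V/def2-TZVP lie 1.0 kcal/mol apart; the sum with the median, 48.5 kcal/mol, is 0.1 kcal/mol off, within the allowance. This step belongs to the 266 steps counted.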